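In the reactant `C/[C:8]([OH:3])=[CH:2]/[CH:6]=O`, C8 carries a methyl group and a hydroxyl group, and a double bond joins C8 to C2. C2 holds one hydrogen and an aldehyde group, whose carbon is C6. The step under discussion is `C/[C:8]([OH:3])=[CH:2]/[CH:6]=O>>C[C:8]#[CH:2].O=[CH:6][OH:3]`. In the products the methyl group stands on a carbon-carbon triple bond, while the hydroxyl group sits on C6, beside the carbonyl oxygen that C6 has carried throughout. O3 therefore passes from C8 to C6: C6-O3 forms, C8-O3 breaks and C6-C2 breaks. C8-C2 is drawn double in the reactant and triple in the product.

The saddle point, where C8, C2, C6 and O3 form a ring of four atoms, and the minima on both sides were optimised at B3LYP-D3(BJ)/def2-SVP in the gas phase. Every other level discussed here is a single point on those geometries. Two questions are open for this one case. How high is the barrier at each level, and how many kcal/mol separate each single point from the geometry's own level?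

Unless something else is named, an energy here is an electronic energy at B3LYP-D3(BJ)/def2-SVP in the gas phase, and a barrier is counted from the minimum at the reactant end of the path. At the geometry's own level, the step has a 95.8 kcal/mol barrier in electronic energy above the minimum at the reactant end of the path at B3LYP-D3(BJ)/def2-SVP in the gas phase. Leaving out the dispersion term, the single point on these geometries yields a 95.5 kcal/mol barrier in electronic energy above the minimum at the reactant end of the path at B3LYP/def2-SVP//B3LYP-D3(BJ)/def2-SVP in the gas phase. Changing both functional and basis set, the remaining single point yields a 91.9 kcal/mol barrier in electronic energy above the minimum at the reactant end of the path at ωB97M-V/def2-TZVP//B3LYP-D3(BJ)/def2-SVP in the gas phase.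

Now the two ends of the path, with the levels in the same order. The step comes with a 41.1 kcal/mol reaction energy in electronic energy between the minima at the two ends of the path at B3LYP-D3(BJ)/def2-SVP in the gas phase. The single point that leaves out the dispersion term yields a 39.6 kcal/mol reaction energy in electronic energy between the minima at the two ends of the path at B3LYP/def2-SVP//B3LYP-D3(BJ)/def2-SVP in the gas phase. The remaining single point yields a 35.0 kcal/mol reaction energy in electronic energy between the minima at the two ends of the path at ωB97M-V/def2-TZVP//B3LYP-D3(BJ)/def2-SVP in the gas phase.

What separates the barriers, level by level? The dispersion term comes first. At B3LYP-D3(BJ)/def2-SVP, in electronic energy, the D3(BJ) dispersion term moves the barrier, counted from the minimum at the reactant end of the path, by 0.3 kcal/mol, which counts as about the same. For the remaining single point, going from B3LYP-D3(BJ)/def2-SVP to ωB97M-V/def2-TZVP//B3LYP-D3(BJ)/def2-SVP, in electronic energy in the gas phase, lowers the barrier, counted from the minimum at the reactant end of the path, by 3.9 kcal/mol.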